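The starting molecule `N/[CH:8]=[C:9](/O)[C:2]([CH:7]=O)=[CH2:1]` carries a formyl group, with C7 as its carbon, on C2. C2 also holds the terminal methylene C1 through a double bond and is singly bonded to C9. C9 bears a hydroxyl group and is doubly bonded to C8, and C8 bears an amino group and one hydrogen.

What has to happen to reach `N[C@@H:8]([CH:7]=O)[C:9](O)=[C:2]=[CH2:1]`? The formyl carbon leaves one carbon and lands on another. C2-C7 breaks and C7-C8 forms. C9-C8 drops to a single bond, and C9-C2 rises to a double bond. C2 then stands in the middle of two cumulated double bonds, with C1 at one end and C9 at the other, while C8 becomes a stereocentre with four different substituents.

What shape does the saddle point take? The formyl carbon C7 bridges C2 and C8 across C9, so four of the five labelled atoms form a ring at the transition state. C1 lies outside that ring.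

How high is the pass over which the formyl group travels? An agreement on energies is needed before any value is read: unless something else is named, an energy here is an electronic energy at B3LYP-D3(BJ)/def2-SVP in the gas phase, and a barrier is counted from the minimum at the reactant end of the path. The saddle point and the minima on both sides of it were optimised at B3LYP-D3(BJ)/def2-SVP, and every other level named below is a single point on those geometries. For this formyl shift the calculation finds a barrier of 71.3 kcal/mol in electronic energy above the minimum at the reactant end of the path at B3LYP-D3(BJ)/def2-SVP in the gas phase. Across the step it obtains a reaction energy in electronic energy between the minima at the two ends of the path at B3LYP-D3(BJ)/def2-SVP in the gas phase that comes to 25.2 kcal/mol.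

What does the same functional and basis set give when the dispersion term is left off? The computed result is a barrier of 71.2 kcal/mol in electronic energy above the minimum at the reactant end of the path at B3LYP/def2-SVP//B3LYP-D3(BJ)/def2-SVP in the gas phase. As for the shift, set against B3LYP-D3(BJ)/def2-SVP, B3LYP/def2-SVP//B3LYP-D3(BJ)/def2-SVP moves the barrier, counted from the minimum at the reactant end of the path, by 0.1 kcal/mol, which counts as about the same, both in electronic energy in the gas phase. The two minima are separated by a reaction energy in electronic energy between the minima at the two ends of the path at B3LYP/def2-SVP//B3LYP-D3(BJ)/def2-SVP in the gas phase that comes to 24.6 kcal/mol.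

What comes out at the third level, which differs in functional and in basis set alike? There the formyl shift has a barrier of 67.7 kcal/mol in electronic energy above the minimum at the reactant end of the path at ωB97M-V/def2-TZVP//B3LYP-D3(BJ)/def2-SVP in the gas phase. Between the end points stands a reaction energy in electronic energy between the minima at the two ends of the path at ωB97M-V/def2-TZVP//B3LYP-D3(BJ)/def2-SVP in the gas phase that comes to 18.4 kcal/mol. As for the barrier's shift, set against B3LYP-D3(BJ)/def2-SVP, ωB97M-V/def2-TZVP//B3LYP-D3(BJ)/def2-SVP lowers the barrier, counted from the minimum at the reactant end of the path, by 3.5 kcal/mol, both in electronic energy in the gas phase.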